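The reactant `C[c:1]1o[c:7](O)[c:6](O)[cH:4]1` is a five-membered ring of four carbons and one oxygen. C1 carries a methyl group, C7 and C6 carry a hydroxyl group apiece, and C4 carries a hydrogen. The ring oxygen sits between C1 and C7.

What does the product look like? In `C[C@@:1]12O[C@:7]1(O)[C:6](O)=[CH:4]2` C1 and C7 are joined directly. The ring oxygen still bridges both, so a three-membered ring of C1, the oxygen and C7 has closed, and it is fused to a four-membered ring of C1, C7, C6 and C4.

Which bonds have to change for that? C7-C1 forms. C7-C6 drops to a single bond, C6-C4 rises to a double bond, and C1-C4 drops to a single bond. Nothing breaks as drawn. At the saddle point the reacting atoms C1 and C7 form a ring of three atoms with the bridging oxygen.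

How high is the barrier of such a ring contraction, if nothing has yet been calculated for this molecule? A set of related reactions can serve as a yardstick, once it is clear what relates them.

The members of the class share this much: C7-C1 forms, and C7-C6 and C6-C4 and C1-C4 change their bond order, from one reactant molecule, in the RGD1 data set, computed anew at B3LYP-D3(BJ)/def2-SVP. Nothing else is shared by rule. The numbers of the class are counted over the 39 reactions of this class from the RGD1 data set that we have computed anew, each with a path of our own that joins its two ends.

An energy is now wanted, and its convention comes with it: unless something else is named, an energy here is an electronic energy at ωB97M-V/def2-TZVP on geometries from B3LYP-D3(BJ)/def2-SVP in the gas phase, and a barrier is counted from the minimum at the reactant end of the path.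

How close does such a yardstick come over its own reactions? The test yields a mean absolute error of 5.7 kcal/mol for the card's own estimate of the barrier in electronic energy (the median of the other members), each member left out in turn.

Where does the anchor lie? The calculations give a median barrier of the class of 86.2 kcal/mol in electronic energy above the minimum at the reactant end of the path. The spread around it is marked by a 10th-percentile barrier of the class of 75.5 kcal/mol and a 90th-percentile barrier of the class of 91.3 kcal/mol. As for the energy between the two ends, the set has a median reaction energy of the class of 57.2 kcal/mol in electronic energy.

What does this say for the furan at hand? Here the class card's estimate of 86.1 kcal/mol for the barrier in electronic energy above the minimum at the reactant end of the path at ωB97M-V/def2-TZVP//B3LYP-D3(BJ)/def2-SVP in the gas phase, made without this reaction, came out 6.9 kcal/mol too low.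

And the molecule's own path? Its calculation finds a 93.0 kcal/mol barrier in electronic energy above the minimum at the reactant end of the path at ωB97M-V/def2-TZVP//B3LYP-D3(BJ)/def2-SVP in the gas phase. The bicyclic product lies at a reaction energy of 54.3 kcal/mol in electronic energy between the minima at the two ends of the path at ωB97M-V/def2-TZVP//B3LYP-D3(BJ)/def2-SVP in the gas phase.

Where on the path does the saddle point stand? According to the calculation, this is an early transition state.

How long is the new bond there? Across the set, the range is marked by a 10th-percentile C7-C1 length of 1.82 Å at the transition states of the class and a 90th-percentile C7-C1 length of 1.94 Å. For this reaction, the class card's estimate of 1.86 Å for C7-C1 at the transition state, made without this reaction, came out 0.12 Å too short. The optimised saddle point has C7-C1 at 1.98 Å at the transition state.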